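Three bonds have to change in `C[S@@:1](=[O:5])[C:8](C)(C)[CH2:6]CC1CC1>>C[S:1][OH:5].C[C:8](C)=[CH:6]CC1CC1`: H6-O5 forms, while C6-H6 and C8-S1 break.

As drawn, from left to right, this step is a sulfoxide syn elimination.

Reading the drawing as a synthetic chemist, I start at sulfur. S1 carries a methyl group, O5 and C8. C8 carries two methyl groups and is joined to C6, and C6 holds H6 and a chain that ends in a three-membered ring. That ring stays as drawn on both sides of the arrow. H6 travels from C6 to O5, so S1 leaves with its methyl group, O5 and H6, while S1-O5 drops to a single bond, and C6-C8 rises to a double bond in the other product.

The saddle point and the minima on both sides were optimised at B3LYP-D3(BJ)/def2-SVP, and every other level is a single point on those structures. What I want from the calculation is plain: how high is the barrier for this one step, and how far does that figure differ from level to level? And what happens to the reaction energy?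

A word on the convention: unless something else is named, an energy here is an electronic energy at B3LYP-D3(BJ)/def2-SVP in the gas phase and a barrier is counted from the reactant at its lowest located minimum.

For the barrier, the calculation starts from a barrier of 21.1 kcal/mol at B3LYP-D3(BJ)/def2-SVP in the gas phase, in electronic energy, above the reactant at its lowest located minimum. The first single point on those structures comes to a barrier of 21.4 kcal/mol at B3LYP/def2-SVP//B3LYP-D3(BJ)/def2-SVP in the gas phase, in electronic energy, above the reactant at its lowest located minimum. A change of basis set brings the second single point, with a barrier of 25.4 kcal/mol at B3LYP/6-31G(d)//B3LYP-D3(BJ)/def2-SVP in the gas phase, in electronic energy, above the reactant at its lowest located minimum. The third keeps that basis set and gives a barrier of 30.6 kcal/mol at M06-2X/6-31G(d)//B3LYP-D3(BJ)/def2-SVP in the gas phase, in electronic energy, above the reactant at its lowest located minimum.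

Now the two sides of the equation, taken in the same order of levels. The starting entry is a reaction energy of 10.9 kcal/mol at B3LYP-D3(BJ)/def2-SVP in the gas phase, in electronic energy, between the separate, relaxed molecules of the two sides. Next comes a reaction energy of 1.7 kcal/mol at B3LYP/def2-SVP//B3LYP-D3(BJ)/def2-SVP in the gas phase, in electronic energy, between the separate, relaxed molecules of the two sides. The change of basis set brings a reaction energy of 5.3 kcal/mol at B3LYP/6-31G(d)//B3LYP-D3(BJ)/def2-SVP in the gas phase, in electronic energy, between the separate, relaxed molecules of the two sides. The third single point ends the series with a reaction energy of 13.8 kcal/mol at M06-2X/6-31G(d)//B3LYP-D3(BJ)/def2-SVP in the gas phase, in electronic energy, between the separate, relaxed molecules of the two sides.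

Back to the barrier. How far does each single point lie from the value at the level of the geometry? Take the first of them: with B3LYP-D3(BJ)/def2-SVP as the reference, B3LYP/def2-SVP//B3LYP-D3(BJ)/def2-SVP moves the barrier, counted from the reactant at its lowest located minimum, by no more than 0.3 kcal/mol, in electronic energy in the gas phase: the two values count as about the same. For the second single point, with B3LYP-D3(BJ)/def2-SVP as the reference, B3LYP/6-31G(d)//B3LYP-D3(BJ)/def2-SVP gives a barrier, counted from the reactant at its lowest located minimum, that is 4.3 kcal/mol higher, in electronic energy in the gas phase. And for the third, with B3LYP-D3(BJ)/def2-SVP as the reference, M06-2X/6-31G(d)//B3LYP-D3(BJ)/def2-SVP gives a barrier, counted from the reactant at its lowest located minimum, that is 9.5 kcal/mol higher, in electronic energy in the gas phase.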